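Start with the groups on and next to the reacting atoms, and read them off the drawing: `CO[B:5](OC)[CH2:1][C:4]#[CH:9].C1COC([CH:2]=[O:7])O1>>CO[B:5](OC)[O:7][C@@H:2](C1OCCO1)[CH:9]=[C:4]=[CH2:1]`. The step drawn here, read from left to right, is a propargylboration of an aldehyde, in which the far end of the triple bond takes the carbonyl carbon over a ring of six. What is each molecule? On the left, `[CH:9]#[C:4][CH2:1][B:5](OC)OC` is a boronic ester: B5 carries two methoxy groups and the methylene carbon C1, and C1 stands next to the triple bond C4-C9, whose far end C9 bears one hydrogen. The second molecule, `[O:7]=[CH:2]C1OCCO1`, is an aldehyde: the carbonyl carbon C2, double-bonded to O7, carries one hydrogen and the acetal carbon of a ring of five atoms with two oxygens in it. And on the right? You find a single molecule, `[CH2:1]=[C:4]=[CH:9][C@@H:2]([O:7][B:5](OC)OC)C1OCCO1`, a borate ester whose oxygen O7 sits on C2, with C9, C4 and C1 now making up an allene. Which bonds are new? C9-C2 forms, joining the end of the alkyne to the carbonyl carbon, and B5-O7 forms, putting the carbonyl oxygen on boron. Which bond is gone? C1-B5 breaks, and C1 carries no boron on the right. What happens to the bonds in between? O7-C2 drops to a single bond, C4-C1 rises to a double bond, and C9-C4, drawn triple on the left, is drawn double on the right. C2 is a stereocentre in the product, drawn with one configuration. The two reaction energies told here are taken between the separate, relaxed molecules of the two sides, as the product side's energy less the reactant side's; the class is one in which two molecules become one; energies, geometries and harmonic frequencies alike come from B3LYP-D3(BJ)/def2-SVP, gas phase. The electronic reaction energy of this step, -54.3 kcal/mol, becomes -50.9 kcal/mol with zero-point energy: the correction amounts to +3.4 kcal/mol. Every vibration keeps some energy even at absolute zero, its zero-point energy; one molecule made from two has more vibrations than the two had together. Whatever the class, over 22,029 computed steps in which two molecules become one, the largest with 28 non-hydrogen atoms, the median of the corrections is +4.5 kcal/mol and four in five fall between +3.4 kcal/mol and +5.6 kcal/mol; for a step whose class is not counted, that gives: electronic reaction energy plus 4.5 kcal/mol, margin 1.1 kcal/mol. That count is mostly of cycloadditions, though, and a whole class of any kind can lie outside its margin. Set apart as this class, 34 counted steps show a median correction of +3.6 kcal/mol, with +3.1 kcal/mol to +4.2 kcal/mol for four in five; the step told here stands inside that range. To estimate the reaction energy with zero-point energy of a further step of this class, add 3.6 kcal/mol to its electronic reaction energy and allow 0.6 kcal/mol, that range's farthest reach from its median; what the margin covers is the correction's spread, not the error of a reaction energy. For this step the coarser estimate is -49.8 kcal/mol, the computed value -50.9 kcal/mol: 1.1 kcal/mol away, inside the coarser rule's margin of 1.1 kcal/mol. With the class known, -54.3 kcal/mol plus 3.6 kcal/mol comes to -50.7 kcal/mol, which leaves 0.2 kcal/mol to the computed -50.9 kcal/mol, inside the class's margin of 0.6 kcal/mol; on this step the class's rule is the closer of the two.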